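Which bonds have to be made and broken in `CC(C)[C:8](=[O:9])[N:5](C)[SiH:3](C)C>>CC(C)/[C:8]([O:9][SiH:3](C)C)=[N:5]\C`?

Si3-O9 has to be made, and Si3-N5 has to be broken. As drawn, from left to right, this step is a 1,3-shift of a silyl group from nitrogen to oxygen.

Start on the left of the arrow. The reactant is an amide with silicon on its nitrogen. C8 is the carbonyl carbon: it has a double bond to O9, a single bond to N5, and a single bond to an isopropyl group. N5 has three partners: C8, a methyl group and Si3. Si3 bears one hydrogen and two methyl groups, and its bond to N5 is the fourth bond at silicon.

Now look to the right of the arrow. The product is a silyl imidate, an isomer of the reactant. C8-O9 drops to a single bond, and N5-C8 rises to a double bond. O9 now has two single bonds, one to C8 and one to Si3. N5 has two partners, C8 and its methyl group. N5 and O9 are both attached to C8, and neither side of the arrow contains a ring.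

The comparison is of electronic energies in the gas phase; both levels are run on one set of geometries, from B3LYP-D3(BJ)/def2-SVP; a reaction energy is the difference between the reactant and the product, each at its lowest located minimum. For this step the calculation gives a reaction energy of 3.7 kcal/mol at B3LYP-D3(BJ)/def2-SVP and of 2.6 kcal/mol at ωB97M-V/def2-TZVP, a shift of -1.1 kcal/mol. In this class, with 198 steps counted, the median shift is -1.7 kcal/mol, with eight of ten between -2.9 kcal/mol and -1.3 kcal/mol; among those counted, this step lies over that span. For a further step of this class, take 1.7 kcal/mol off the value at B3LYP-D3(BJ)/def2-SVP, and the result estimates that step's reaction energy at ωB97M-V/def2-TZVP; 1.2 kcal/mol is the margin, as far as that span reaches from the median; such a margin covers the move from one level to the other and says nothing of the error left at the second. Applied to this step, the rule turns 3.7 kcal/mol into 2.0 kcal/mol (less 1.7 kcal/mol); at ωB97M-V/def2-TZVP the calculation gives 2.6 kcal/mol; the difference, 0.6 kcal/mol, is inside the margin; since the margin is the span's longer side, a step beyond the end nearer the median can still lie inside it.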